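Consider the step `C1CC1[N+:4](=[CH2:8])[O-:3].COC(OC)[C:2]#[CH:6]>>COC(OC)[C:2]1=[CH:6][CH2:8][N:4](C2CC2)[O:3]1`. On the left, N4 carries a cyclopropyl ring, the doubly bonded methylene carbon C8, and O3. N4 bears the formal positive charge and O3 the formal negative one. In the other partner, C2 and C6 are the two ends of a triple bond: C6 carries a single hydrogen, and C2 carries a carbon with two methoxy groups and one hydrogen. In the product, C8-C6 and O3-C2 are the two new bonds, C2-C6 drops to a double bond, and C8-N4 drops to a single bond. The atoms C2, C6, C8, N4 and O3 now make up a ring of five atoms. The cyclopropyl ring stays on N4, and the carbon with the two methoxy groups stays on C2.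

The step drawn here, read from left to right, is a 1,3-dipolar cycloaddition of a nitrone to an alkyne.

One saddle point lies between these two ends, yet its height can be quoted as several numbers, each of them correct. How high is it? Which kind of energy is being quoted, and counted from where? In which direction does each further term move the number?

To fix the starting convention, unless something else is named, an energy here is an electronic energy at ωB97M-V/def2-TZVP on geometries from B3LYP-D3(BJ)/def2-SVP in the gas phase and a barrier is counted from the separated molecules. On that footing, the saddle point of this step presents a 10.4 kcal/mol barrier above the separated molecules, in electronic energy at ωB97M-V/def2-TZVP//B3LYP-D3(BJ)/def2-SVP in the gas phase.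

The first term to bring in concerns the vibrations. Zero-point energy is the vibrational energy that a molecule retains even in its lowest quantum state. With this term in the count, the step shows an 11.6 kcal/mol barrier above the separated molecules, in electronic energy with zero-point energy at ωB97M-V/def2-TZVP//B3LYP-D3(BJ)/def2-SVP in the gas phase. The barrier, counted from the separated molecules, rises by 1.2 kcal/mol when electronic energy with zero-point energy takes the place of electronic energy at B3LYP-D3(BJ)/def2-SVP in the gas phase.

Enthalpy is the next stop on the way to free energy. Here the step carries an 11.2 kcal/mol barrier above the separated molecules, in enthalpy at ωB97M-V/def2-TZVP//B3LYP-D3(BJ)/def2-SVP in the gas phase. The barrier, counted from the separated molecules, moves by 0.8 kcal/mol when enthalpy takes the place of electronic energy at B3LYP-D3(BJ)/def2-SVP in the gas phase: the two values count as about the same.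

What happens once free energy is quoted, in its plain harmonic form? The calculation places the saddle point at a 24.4 kcal/mol barrier above the separated molecules, in free energy (harmonic, 1 atm) at ωB97M-V/def2-TZVP//B3LYP-D3(BJ)/def2-SVP in the gas phase. The barrier, counted from the separated molecules, rises by 14.0 kcal/mol when free energy (harmonic, 1 atm) takes the place of electronic energy at B3LYP-D3(BJ)/def2-SVP in the gas phase.

How far does the treatment of the low modes move this number? That treatment brings a 25.2 kcal/mol barrier above the separated molecules, in free energy (low modes after Grimme, 1 atm) at ωB97M-V/def2-TZVP//B3LYP-D3(BJ)/def2-SVP in the gas phase.

The standard state is the last choice to examine. With harmonic modes, the change of standard state brings a 22.5 kcal/mol barrier above the separated molecules, in free energy (harmonic, 1 M) at ωB97M-V/def2-TZVP//B3LYP-D3(BJ)/def2-SVP in the gas phase. With the low modes treated as before, the same change brings a 23.3 kcal/mol barrier above the separated molecules, in free energy (low modes after Grimme, 1 M) at ωB97M-V/def2-TZVP//B3LYP-D3(BJ)/def2-SVP in the gas phase.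

All of these numbers belong to one and the same saddle point. Where, then, does the step lead?

The step has a reaction energy of -43.1 kcal/mol between the minima at the two ends of the path, in electronic energy at ωB97M-V/def2-TZVP//B3LYP-D3(BJ)/def2-SVP in the gas phase. The path shows a reaction energy of -40.2 kcal/mol between the minima at the two ends of the path, in electronic energy at B3LYP-D3(BJ)/def2-SVP in the gas phase.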